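Which bonds have to be made and broken in `c1ccc([N-:8][N+:1]#[CH:6])cc1.C[C:7]#[C:9]C(F)F>>C[c:7]1[cH:6][n:1][n:8](-c2ccccc2)[c:9]1C(F)F`? Two bonds have to be made, C6-C7 and N8-C9, and none is drawn as breaking. As drawn, from left to right, this step is a 1,3-dipolar cycloaddition of a nitrile imine to an alkyne. What are the two molecules? The nitrile imine is `c1ccc([N-:8][N+:1]#[CH:6])cc1`, a chain of three atoms: C6, N1 and N8. C6 carries one hydrogen and a triple bond to N1. N1 bears the formal positive charge, and N8 bears the formal negative charge along with a phenyl ring. The alkyne is `C[C:7]#[C:9]C(F)F`. Its triple bond joins C7 and C9; C7 bears a methyl group, C9 bears a difluoromethyl group, and neither of these carbons carries a hydrogen. Which end of the chain meets which end of the alkyne? You join C6, the carbon end of the chain, to C7, and you join N8, the end with the phenyl ring, to C9. What do you get? You get `C[c:7]1[cH:6][n:1][n:8](-c2ccccc2)[c:9]1C(F)F`, with a new five-membered ring made of C6, N1, N8, C9 and C7 and no formal charge on N1 or N8. The methyl group on C7 now stands beside the hydrogen on C6, and the difluoromethyl group on C9 stands beside the phenyl ring on N8. The triple bonds C6-N1 and C7-C9 of the two molecules appear in it as ring bonds.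

Barriers from the complex of the two partners, in electronic energy, in the gas phase, on geometries optimised at B3LYP-D3(BJ)/def2-SVP. The barrier of this step: 11.1 kcal/mol at B3LYP-D3(BJ)/def2-SVP; 13.5 kcal/mol at ωB97M-V/def2-TZVP; the move, +2.4 kcal/mol. Computed alike, 121 steps of its class show a median move of +1.7 kcal/mol; eight of ten moves range from +0.7 kcal/mol to +2.5 kcal/mol: this step lies inside that span. On a next step computed alike the B3LYP-D3(BJ)/def2-SVP barrier and the class's median together estimate the barrier that ωB97M-V/def2-TZVP would give, allowance 1.0 kcal/mol: eight of ten or more of the counted steps lay inside. With nothing added this step's barriers at B3LYP-D3(BJ)/def2-SVP and at ωB97M-V/def2-TZVP lie 2.4 kcal/mol apart; adding the median gives 12.8 kcal/mol and leaves 0.7 kcal/mol: within the allowance. This step is one of the 121 steps counted.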